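`[N-:8]=[N+:5]=[O:6].CCOC(=O)/[CH:1]=[CH:4]/C`

One group is changed between the two reactions, and it stands on C1: the ethoxycarbonyl member carries an ethoxycarbonyl group there, the trimethylsilyl member a trimethylsilyl group. The rest is identical, with the same molecule `[N-]=[N+]=O` as the partner and the same methyl group on C4. Before anything is claimed about the effect of that swap, the structures have to be read. The ethoxycarbonyl reaction as drawn is `[N-:8]=[N+:5]=[O:6].CCOC(=O)/[CH:1]=[CH:4]/C>>CCOC(=O)[C@H:1]1[O:6][N:5]=[N:8][C@@H:4]1C`, and the trimethylsilyl reaction as drawn is `[N-:8]=[N+:5]=[O:6].C[Si](C)(C)/[CH:1]=[CH:4]/C>>C[Si](C)(C)[C@@H:1]1[O:6][N:5]=[N:8][C@H:4]1C`. In both drawings O6-C1 forms and N8-C4 forms, and the new ring has five atoms. C1-C4 drops to a single bond, and O6-N5 drops to a single bond as well. The changed group therefore stands directly on an atom that gains a bond, and C4, the atom that gains the other new bond, is its neighbour.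

That placing settles nothing yet. What has to be known? How high is the barrier in each member, what happens at C1 itself, how does each new bond stand at the transition state, and where does the step end?

An energy means something only with its terms stated: energies are given in electronic energy at ωB97M-V/def2-TZVP//B3LYP-D3(BJ)/def2-SVP in the gas phase and a barrier is counted from the separated molecules, unless something else is named. What, then, does the swap on C1 do to the barrier? In the calculation, from the trimethylsilyl member to the ethoxycarbonyl member the barrier in electronic energy above the separated molecules at ωB97M-V/def2-TZVP//B3LYP-D3(BJ)/def2-SVP in the gas phase goes up by 2.2 kcal/mol, from 27.7 kcal/mol to 29.9 kcal/mol.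

That is one number for each member, and a sceptic will want to look inside each transition state. For the quantities needed there, the charges are IAO charges and the bond orders are of Wiberg's kind, in the IAO basis, at B3LYP-D3(BJ)/def2-SVP. The place to begin is the atom that bears the changed group. What charge does C1 carry at the transition state? The charge on C1 at the transition state of the ethoxycarbonyl member, -0.13 e, is more positive than that at the transition state of the trimethylsilyl member, -0.35 e.

The other end of the new bond on C1 is O6, and its charge has to be checked as well. The trimethylsilyl member shows O6 with a charge of -0.30 e at the transition state of the trimethylsilyl member, and the ethoxycarbonyl member shows O6 with a charge of -0.28 e at the transition state of the ethoxycarbonyl member.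

Next come the bonds themselves. How far has O6-C1 come in each member? And what about N8-C4, one atom away from the changed group, and the charges at its two ends? The two members are about the same in the share of its change in bond order that O6-C1 has made, the share of its change in bond order that N8-C4 has made, the charge on N8 and the charge on C4, all at the transition state.

Where along the path does the saddle point stand in each member? The transition state is central in both members.

The step ends in the closed ring, and that end needs its own check. What does each member have as its reaction energy? The reaction energy in electronic energy between the separate, relaxed molecules of the two sides at ωB97M-V/def2-TZVP//B3LYP-D3(BJ)/def2-SVP in the gas phase for the ethoxycarbonyl member, -7.7 kcal/mol, is higher than that for the trimethylsilyl member, -11.0 kcal/mol.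

One question is left for a careful reader: what do the two barriers come to at the level of the geometry itself? The barrier in electronic energy above the separated molecules at B3LYP-D3(BJ)/def2-SVP in the gas phase for the trimethylsilyl member, 21.7 kcal/mol, is lower than that for the ethoxycarbonyl member, 24.8 kcal/mol.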